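The discussion starts at the reactant end of the path, with the carbonyl oxide `[O-:3][O+:1]=[C:6]1CCC(c2cccnc2)C[CH2:4]1`. Its six-membered carbocycle bears a pyridine ring on one carbon. On another ring carbon, C6, a short chain of two oxygens begins: C6 is drawn doubly bonded to O1, O1 carries a formal positive charge, and O1 is singly bonded to the end oxygen O3, which carries a formal negative charge. C4 is a ring methylene joined to C6 by a single bond, and H4 is one of its two hydrogens. At this end of the path H4 is bonded to C4, and O3 has no bond to any hydrogen.

The step, with the reacting atoms labelled, is `c1cncc(C2CC[C:6](=[O+:1][O-:3])[CH2:4]C2)c1>>c1cncc([C@H]2CC[C:6]([O:1][OH:3])=[CH:4]C2)c1`. The step drawn here, read from left to right, is a 1,4-shift of a hydrogen from the syn alkyl group of a carbonyl oxide to its end oxygen.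

Comparing the two sides of the drawing shows which bonds must change. H4-O3 forms and H4-C4 breaks. C4-C6 rises to a double bond, and C6-O1 drops to a single bond. H4 travels from one end of the four-atom chain C4, C6, O1, O3 to the other. On the right-hand side O1 and O3 carry no formal charge, O3 bears the former H4, and C6 bears the resulting hydroperoxide group, while C4 keeps its other hydrogen. The pyridine ring stays attached to the same ring carbon. The height of the barrier and the place of the transition state cannot be read from the drawing; the calculation has to supply both.

What follows is electronic energy at B3LYP-D3(BJ)/def2-SVP in the gas phase, with each barrier counted from the minimum at the reactant end of the path, wherever nothing else is named. Bond orders are Wiberg bond orders in the IAO basis.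

The place to look is the pair of bonds at H4: H4-C4 and H4-O3. 6% of the way along the stretch of the path in which the bonds change, the electronic energy at B3LYP-D3(BJ)/def2-SVP in the gas phase lies 5.3 kcal/mol above the minimum at the reactant end of the path; H4-O3 measures 1.98 Å (bond order 0.06), H4-C4 measures 1.11 Å (0.85).

Where along this stretch does the transition state lie? 41% of the stretch of the path in which the bonds change lies before the transition state.

How far have the two bonds at H4 come in bond order at that saddle point? At the transition state the two forming and breaking bonds stand, on average, at 42% of their change in bond order; under 40% counts as early and over 60% as late, so it is central; the per cent of the stretch measures something else, the place on the way.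

And how high does the saddle point stand? The calculation finds a barrier that comes to 15.1 kcal/mol above the minimum at the reactant end of the path, in electronic energy at B3LYP-D3(BJ)/def2-SVP in the gas phase. Beside it stands a barrier that comes to 14.8 kcal/mol above the minimum at the reactant end of the path, in electronic energy at ωB97M-V/def2-TZVP//B3LYP-D3(BJ)/def2-SVP in the gas phase.

The path has a single stage.

H4-O3 and H4-C4 are again the bonds to look at. 50% of the way along the stretch of the path in which the bonds change, the electronic energy at B3LYP-D3(BJ)/def2-SVP in the gas phase lies 12.4 kcal/mol above the minimum at the reactant end of the path; H4-O3 measures 1.25 Å (bond order 0.50), H4-C4 measures 1.45 Å (0.35). The point at 50% of that stretch is not the path's end: its energy stands 31.3 kcal/mol above the minimum at the product end of the path. The step as a whole comes out with a reaction energy of -18.9 kcal/mol between the minima at the two ends of the path, in electronic energy at B3LYP-D3(BJ)/def2-SVP in the gas phase.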